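Take nothing on trust, and begin with the drawing. At the reactant end of the path stands `C[C:5](=[O:7])[C@H:1](C(F)F)[SiH3:9]`. Si9 is a silyl silicon bonded to C1. C1 also carries a hydrogen and the difluoromethyl group, and it is joined to C5. C5 carries a methyl group and the doubly bonded O7. Si9 and O7 share no bond here.

The whole step, labels and all, runs `C[C:5](=[O:7])[C@H:1](C(F)F)[SiH3:9]>>C/[C:5]([O:7][SiH3:9])=[CH:1]\C(F)F`. The step drawn here, read from left to right, is a 1,3-shift of a silyl group from carbon to oxygen. A drawing is only a claim, so count what this one demands. Si9-O7 forms. Si9-C1 breaks. C1-C5 rises to a double bond. C5-O7 drops to a single bond. The methyl group on C5 and the difluoromethyl group on C1 stay where they are in the drawing, and Si9 keeps its three hydrogens. On the right-hand side, written plainly, stands `C/C(=C\C(F)F)O[SiH3]`, with silicon on O7 and a double bond between C1 and C5.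

A sceptic wants those claims tested against figures, and the terms of the figures have to be fixed first: unless something else is named, an energy here is an electronic energy at B3LYP-D3(BJ)/def2-SVP in the gas phase, and a barrier is counted from the minimum at the reactant end of the path. Bond orders are Wiberg bond orders in the IAO basis and charges are IAO charges. The path runs in one stage.

Where does the transition state lie? The transition state comes at 58% of the stretch of the path in which the bonds change. How long are the two bonds at Si9 at that point, and what order does each keep? At 58% of the stretch of the path in which the bonds change the electronic energy at B3LYP-D3(BJ)/def2-SVP in the gas phase is 28.4 kcal/mol above the minimum at the reactant end of the path, with Si9-O7 at 1.92 Å (bond order 0.46), Si9-C1 at 2.27 Å (0.40).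

How high is the barrier, and what does a second level make of it? The calculation finds a barrier in electronic energy above the minimum at the reactant end of the path at B3LYP-D3(BJ)/def2-SVP in the gas phase that comes to 28.4 kcal/mol. Right beside it stands a barrier in electronic energy above the minimum at the reactant end of the path at ωB97M-V/def2-TZVP//B3LYP-D3(BJ)/def2-SVP in the gas phase that comes to 24.7 kcal/mol.

Is this transition state early or late? Judged by how far the bond changes have come at the transition state, 56% on average (under 40% early, over 60% late), the transition state is central; the per cent of the stretch says where it lies on the way, which is another measure.

The drawing claims that Si9 ends up on O7 alone, and that claim still needs checking. What then remains of Si9-C1, and what has Si9-O7 become? At 99% of the stretch of the path in which the bonds change the electronic energy at B3LYP-D3(BJ)/def2-SVP in the gas phase is 9.5 kcal/mol above the minimum at the reactant end of the path, with Si9-O7 at 1.73 Å (bond order 0.73), Si9-C1 at 2.65 Å (0.05). Yet the point at 99% of that stretch is not the path's end: its energy stands 15.6 kcal/mol above the minimum at the product end of the path. The step as a whole comes with a reaction energy of -6.1 kcal/mol in electronic energy between the minima at the two ends of the path at B3LYP-D3(BJ)/def2-SVP in the gas phase.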